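Question: which bonds change in `CC/[N:5]=[C:6](\C)[N:8](C)[C:1](=O)COC(C)=O>>CC[N:5](/[C:6](C)=[N:8]/C)[C:1](=O)COC(C)=O`, and where does the barrier of this step stand in its class?

The step drawn here, read from left to right, is a 1,3-shift of an acyl group between the two nitrogens of an amidine.

In the reactant, N5 carries an ethyl group and is joined to C6 by a double bond. C6 carries a methyl group and is joined by a single bond to N8. N8 carries a methyl group and the acyl carbon C1. C1 is a carbonyl carbon, and its remaining neighbour is a methylene group that bears an acetoxy group. Reactant and product are neutral isomers, and each is an amidine with one acyl group on a nitrogen. In the step, the C1-N8 bond breaks and the C1-N5 bond forms, and C1 passes from N8 to N5. The N8-C6 bond rises to a double bond, and the C6-N5 bond drops to a single bond. In the product, N5 is an amide nitrogen with three single bonds, to the ethyl group, to C1 and to C6. N8 is an imine nitrogen, with its methyl group as its only substituent besides C6.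

Nothing was optimised in a solvent model: the gas-phase geometries are kept, and the energy in such a model is computed on them as they are; one level serves throughout, B3LYP-D3(BJ)/def2-SVP, and the energies are electronic; the zero of every barrier is the reactant at its lowest located minimum. For this step a barrier of 26.5 kcal/mol in the gas phase stands beside one of 24.6 kcal/mol in a conductor-like polarizable continuum model of toluene: the change of medium shifts the barrier by -1.9 kcal/mol. With 86 steps of this class counted, the same change of medium shifts the barrier by -1.1 kcal/mol in the median, and by -2.0 kcal/mol to -0.4 kcal/mol in eight of ten; this step is one of the counted; it lies within that span. For a further step that belongs to this class, the estimate of the barrier in the conductor-like model of toluene is the value in the gas phase less 1.1 kcal/mol, plus or minus 0.9 kcal/mol, the span's greatest distance from the median; no error of a continuum model is in that margin, only the spread of the shift; with 0.9 kcal/mol of margin on 1.1 kcal/mol, eight cases of ten share the sign of the shift, while its size runs from -2.0 kcal/mol to -0.4 kcal/mol. With this step's own numbers the rule reads 26.5 kcal/mol less 1.1 kcal/mol, or 25.4 kcal/mol; in the conductor-like model of toluene the calculation finds 24.6 kcal/mol; the two lie 0.8 kcal/mol apart, inside the margin; with nothing taken off the gap would be 1.9 kcal/mol.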